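`C[C:5]1(C)[C:2](=O)[C@H:8](C)[CH2:7]1`

Bonds C5-C2, C8-C7, C5-C7 and C8-C2 have to change in this reaction: `C[C:5]1(C)[C:2](=O)[C@H:8](C)[CH2:7]1>>C[C:5](C)=[CH2:7].C[CH:8]=[C:2]=O`. In this step, as in every member of its class, two carbon-carbon bonds break and two carbon-carbon single bonds become double bonds; the members are steps that start from one molecule, all from two public data sets and recomputed here. The class takes in which changing bonds share an atom and leaves out all else in a structure; in size the members go up to 10 non-hydrogen atoms. The reactant is a cyclobutanone, a four-membered carbon ring that runs from C2 through C5, C7 and C8 back to C2. C2 is the carbonyl carbon, and its ring neighbours are C5 and C8. C5 is a quaternary carbon bearing two methyl groups. C7 is a ring methylene joined to C5 and C8. C8 bears one methyl group and one hydrogen, and it is the one stereocentre of the molecule as drawn. C5-C2 and C8-C7 lie opposite each other in the ring, and both break. C5-C7 and C8-C2, the other pair of opposite ring bonds, each rise to a double bond. Each of the four ring atoms stands in two of the changing bonds. One molecule gives two. The new double bond C5-C7 belongs to isobutene, with two methyl groups on C5 and two hydrogens on C7. The new double bond C8-C2 belongs to methylketene, in which C2 bears the oxygen and C8 is a stereocentre no longer. Barriers from the minimum at the reactant end of the path, in electronic energy, in the gas phase, on geometries optimised at B3LYP-D3(BJ)/def2-SVP. At B3LYP/def2-SVP this step's barrier is 50.4 kcal/mol, at B3LYP-D3(BJ)/def2-SVP 50.2 kcal/mol: a move by -0.2 kcal/mol. The class's own record, 67 steps computed alike: a median move of -0.5 kcal/mol, eight of ten from -1.0 kcal/mol to -0.1 kcal/mol: this step lies inside that span. The class's median move is small, -0.5 kcal/mol, so it is the allowance that counts; for a next step of this class computed alike, add the class's median to its barrier at B3LYP/def2-SVP and allow 0.5 kcal/mol either way for the barrier at B3LYP-D3(BJ)/def2-SVP: the sum lay that near in eight of ten or more of the steps counted. Two distances for this step: 0.2 kcal/mol between its barriers at B3LYP/def2-SVP and at B3LYP-D3(BJ)/def2-SVP as they stand, 0.3 kcal/mol once the median is added (49.9 kcal/mol): the latter is within the allowance; on this step the median added makes the miss larger, not smaller. The 67 steps counted include this step.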